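`CC[C@H:4](C(C)C)[C:2](=O)[CH:7]=[N+:9]=[N-:3]>>CC[C@H:4](C(C)C)[CH:7]=[C:2]=O.[N:9]#[N:3]`

`CC[C@@H:4](Cc1ccccc1)[C:2](=O)[CH:7]=[N+:9]=[N-:3]>>CC[C@@H:4](Cc1ccccc1)[CH:7]=[C:2]=O.[N:9]#[N:3]`

Taken from left to right as drawn, the one reaction is a Wolff rearrangement and so is the other.

The isopropyl member and the benzyl member differ at one spot: the isopropyl group on C4 of the one is a benzyl group on C4 of the other. On the left-hand side of each reaction stands a single molecule, a diazo ketone. Its carbonyl carbon is C2, bonded to both C4 and C7. C7 carries one hydrogen and the diazo unit, with N9 attached to C7 and N3 at the end of the chain. On the right-hand side of each reaction stand two molecules: a ketene, with C2 between C7 and the oxygen, and dinitrogen, made up of N9 and N3.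

Reading the two sides against each other, both members have one new bond, C4-C7. Two bonds are gone: C4-C2 and C7-N9. C2-C7, single on the left, rises to a double bond in the ketene. N9-N3, double as drawn on the left, is a triple bond on the right.

The changed group sits on C4 on both sides, directly on an atom whose bonds change. In the isopropyl member the group's branching carbon is the atom bonded to C4. In the benzyl member a methylene carbon stands between C4 and the phenyl ring.

Reaction energies are ranked with their signs, the more negative being the lower, and not ranked at 1.0 kcal/mol or less apart; the four numbers rest on the structures optimised in the gas phase; only the medium changes; the reaction energies stay electronic and at B3LYP-D3(BJ)/def2-SVP; both reaction energies are defined alike: the difference between the separate, relaxed molecules of the two sides, with the left-hand side subtracted.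

The isopropyl member has a reaction energy of -21.9 kcal/mol in the gas phase, the benzyl member one of -20.4 kcal/mol, so that the isopropyl member lies 1.5 kcal/mol lower.

In a conductor-like polarizable continuum model of acetonitrile the isopropyl member shows a reaction energy of -19.0 kcal/mol, the benzyl member one of -18.3 kcal/mol; neither is named as the lower, since 0.7 kcal/mol is too close to call.

The difference, the benzyl member's reaction energy less the isopropyl member's, is what a formal exchange would cost or give: the benzyl member's reaction forwards together with the isopropyl member's backwards.

From the gas phase to the conductor-like model of acetonitrile, +2.9 kcal/mol is the shift of the isopropyl member's reaction energy and +2.1 kcal/mol that of the benzyl member's; the difference reads +1.5 kcal/mol in the gas phase and +0.7 kcal/mol in the conductor-like model of acetonitrile and so changes by 0.8 kcal/mol.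

Within the class (135 counted pairs from 108 reactions), a reaction energy shifts by 2.5 kcal/mol in the median, a difference by 0.6 kcal/mol (sizes only); eight in ten differences change by 1.0 kcal/mol at most; ranking is possible in the gas phase for 63 pairs: in the conductor-like model of acetonitrile the ranking comes out the same in 50, opposite in none, too close to call in 13; this pair is part of that count.

For one more pair from the class, take the difference in the conductor-like model of acetonitrile to be its value in the gas phase: within 1.0 kcal/mol of that value eight times out of ten; in 50 of the 63 ranked pairs the lower member stays the same; the 0.6 kcal/mol of a difference compares with 2.5 kcal/mol for a reaction energy on its own: at least double; what is measured is the change of medium, not the error of the continuum model.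

In this pair the difference changes by 0.8 kcal/mol, within the rule's 1.0 kcal/mol; and a ranking is possible in the gas phase (the isopropyl member lower) but not in the conductor-like model of acetonitrile.

How often such an estimate holds was counted on some computed cases of the class; for further cases it may hold less often.

B3LYP-D3(BJ)/def2-SVP puts the gas-phase reaction energies too high: on the same geometries ωB97M-V/def2-TZVP gives -34.7 kcal/mol for the isopropyl member and -31.3 kcal/mol for the benzyl member. In acetonitrile, by the same solvent shifts as above, they become -31.8 kcal/mol for the isopropyl member and -29.2 kcal/mol for the benzyl member, so there the isopropyl member has the lower reaction energy.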